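Start with me at the reactant end of the path, with the two molecules as they are drawn. On one side you have `CC(C)(C)[N+:3](=[CH2:1])[O-:6]`, on the other `FC(F)(F)OC[C:8]#[CH:4]`, and the whole reaction is written `CC(C)(C)[N+:3](=[CH2:1])[O-:6].FC(F)(F)OC[C:8]#[CH:4]>>CC(C)(C)[N:3]1[CH2:1][CH:4]=[C:8](COC(F)(F)F)[O:6]1`. As drawn, from left to right, this step is a 1,3-dipolar cycloaddition of a nitrone to an alkyne.

Take the first molecule. C1 is a methylene end, doubly bonded to N3. N3 carries a positive formal charge and a tert-butyl group, and O6, bonded to N3, carries the negative formal charge. Now the second molecule. C4 and C8 are joined by a triple bond. C4 is the terminal carbon with its hydrogen, and C8 bears a methylene group linked through an oxygen to a trifluoromethyl group.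

Now compare the two sides of the arrow. On the right, C1 is bonded to C4 and O6 is bonded to C8: those are the two bonds that form. C1-N3 drops to a single bond. C4-C8 is a triple bond on the left and a double bond on the right. N3 and O6 are bonded on both sides, and the formal charges are gone. Follow the ring round with your finger: N3, C1, C4, C8, O6 and back to N3, so the product holds a five-membered ring, with the tert-butyl group on N3 and the side chain on C8.

Now to the calculation. Here the level is B3LYP-D3(BJ)/def2-SVP in the gas phase, energies are told in electronic energy and a barrier is measured from the complex of the two partners, save where something else is named. Likewise, by bond order is meant the Wiberg bond order in the IAO basis, by charge the IAO charge.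

Keep your eye on the pairs C1 and C4, O6 and C8. These four atoms are where the ring has to close. In the calculation, 1% of the way along the stretch of the path in which the bonds change, the electronic energy at B3LYP-D3(BJ)/def2-SVP in the gas phase lies 4.7 kcal/mol above the complex of the two partners; C1-C4 measures 2.66 Å (bond order 0.07), O6-C8 measures 2.51 Å (0.06).

Where does the transition state lie? The transition state is reached at 39% of the stretch of the path in which the bonds change. And how high is it? The calculation gives a barrier of 12.4 kcal/mol at B3LYP-D3(BJ)/def2-SVP in the gas phase, in electronic energy, above the complex of the two partners. Beside it stands a barrier of 15.8 kcal/mol at ωB97M-V/def2-TZVP//B3LYP-D3(BJ)/def2-SVP in the gas phase, in electronic energy, above the complex of the two partners.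

How far have the two new bonds come at that point? At the transition state the two forming bonds stand, on average, at 32% of their change in bond order; under 40% counts as early and over 60% as late, so it is early; the per cent of the stretch measures something else, the place on the way. The path runs in one stage.

Now look again at the pairs C1 and C4, O6 and C8. 99% of the way along the stretch of the path in which the bonds change, the electronic energy at B3LYP-D3(BJ)/def2-SVP in the gas phase lies 30.3 kcal/mol below the complex of the two partners; C1-C4 measures 1.54 Å (bond order 0.98), O6-C8 measures 1.44 Å (0.97).

From the point at 99% of that stretch the energy has 13.1 kcal/mol yet to fall to the minimum at the product end of the path. The calculation gives a reaction energy of -43.4 kcal/mol at B3LYP-D3(BJ)/def2-SVP in the gas phase, in electronic energy, between the minima at the two ends of the path.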